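`N#CC[S:7](=O)CC#N.N#Cc1cccc([C:8](=[O:1])[O:2][OH:9])c1`

Look at the sulfur first, class. S7 carries one oxygen, and each of its two carbon arms is a methylene group bearing a cyano group. Now turn to the partner. You see a benzene ring with a cyano group on it, and on another ring carbon stands the carbonyl carbon C8, double-bonded to O1 and single-bonded to O2. O2 is bonded to O9, and O9 carries H9. Here is the whole step as drawn: `N#CC[S:7](=O)CC#N.N#Cc1cccc([C:8](=[O:1])[O:2][OH:9])c1>>N#CC[S:7](=O)(CC#N)=[O:9].N#Cc1cccc([C:8]([OH:1])=[O:2])c1`.

What has to change? Compare the two sides atom by atom. S7-O9 forms, so the sulfur ends up with two oxygens. O9-O2 breaks, and O9-H9 breaks as well. H9-O1 forms, so H9 has moved onto the oxygen that was the carbonyl oxygen. And what happens at C8? O2-C8 rises to a double bond, and C8-O1 drops to a single bond.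

That leaves you with three open questions. How high is the saddle point of this step? Does that height stay the same when you keep the structures and change the level of theory? And where does the step lead?

As drawn, from left to right, this step is an oxidation of a sulfoxide to a sulfone by a peracid. The barrier is computed for the neutral sulfoxide and the neutral peracid in the gas phase, so it gives no rate, and this step alone does not show how a sulfoxide compares with its sulfide.

You need a height now, and a height needs a convention. Here is ours: energies are given in electronic energy at ωB97M-V/def2-TZVP//B3LYP-D3(BJ)/def2-SVP in the gas phase and a barrier is counted from the separated molecules, unless something else is named. The step faces a 22.0 kcal/mol barrier above the separated molecules, in electronic energy at ωB97M-V/def2-TZVP//B3LYP-D3(BJ)/def2-SVP in the gas phase.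

Is that the only number you can quote for this saddle point? Keep the structures and change the level. Level after level on the same structures (the saddle point and the minima on both sides, from B3LYP-D3(BJ)/def2-SVP), the barrier in electronic energy above the separated molecules in the gas phase reads 10.2 kcal/mol at B3LYP-D3(BJ)/def2-SVP, 25.9 kcal/mol at M06-2X/def2-TZVP, 21.2 kcal/mol at ωB97X-D/def2-SVP, 22.1 kcal/mol at ωB97X-D/def2-TZVP and 22.0 kcal/mol at ωB97M-V/def2-TZVP.

Now measure against the level that produced the geometries. What does each move away from it do? For one pair of levels, in electronic energy in the gas phase, the change from B3LYP-D3(BJ)/def2-SVP to M06-2X/def2-TZVP//B3LYP-D3(BJ)/def2-SVP raises the barrier, counted from the separated molecules, by 15.7 kcal/mol. For a second pair, in electronic energy in the gas phase, the change from B3LYP-D3(BJ)/def2-SVP to ωB97X-D/def2-SVP//B3LYP-D3(BJ)/def2-SVP raises the barrier, counted from the separated molecules, by 11.0 kcal/mol. For a third pair, in electronic energy in the gas phase, the change from B3LYP-D3(BJ)/def2-SVP to ωB97X-D/def2-TZVP//B3LYP-D3(BJ)/def2-SVP raises the barrier, counted from the separated molecules, by 11.9 kcal/mol.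

So where does the step lead? The step shows a reaction energy of -57.6 kcal/mol between the minima at the two ends of the path, in electronic energy at B3LYP-D3(BJ)/def2-SVP in the gas phase. The calculation gives a reaction energy of -72.3 kcal/mol between the minima at the two ends of the path, in electronic energy at ωB97M-V/def2-TZVP//B3LYP-D3(BJ)/def2-SVP in the gas phase.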